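`C[N:8](O)[CH2:3]C.N[CH:9]=[O:2]`

Student: How high is the barrier when formamide slips its carbonyl group into a carbon-nitrogen bond of this hydroxylamine, and what does the saddle point look like?

Tutor: Let me begin with what a forecaster thought on seeing only the structures. The forecaster pictured the lone pair on N8 binding to the carbonyl carbon C9, with the ethyl carbon C3 handed from N8 to the carbonyl oxygen O2.

Here are the structures themselves. The reactants are `C[N:8](O)[CH2:3]C` and `N[CH:9]=[O:2]`, and the product is the single molecule `C[N:8](O)[C@H:9](N)[O:2][CH2:3]C`. Between the two drawings N8-C9 forms, C3-O2 forms and C3-N8 breaks. The carbonyl bond C9-O2 drops to a single bond. The four reacting atoms make a ring of four at the transition state.

Now the reasoning toward the barrier. The forecaster argued that nothing in the surroundings would help to carry charge. It reasoned that C3 would have to sit between the leaving N8 and the incoming O2 on the same side, with poor overlap. The forecaster judged the carbonyl carbon a weak electrophile, because the amino group was thought to donate into it. For a four-centre alkyl shift of this kind it expected a very demanding climb.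

Next the geometry. The forecaster expected N8 to be bound to C9 almost completely at the saddle point, so that this bond should have a length close to that of a finished single bond. The handing over of the ethyl group was, in the forecaster's view, the decisive event, so the forecaster expected C3-N8 to be strongly stretched. With one bond essentially made, the breaking bond extended and a product expected to lie above the reactants, the forecaster concluded that the transition state should be late.

The saddle point and the energies are the RGD1 data set's: electronic energies at B3LYP-D3/TZVP in the gas phase, each side as the set optimised it, each molecule on its own. The set assigned the saddle point to this reaction with a trained classifier and reports no path followed from it at a DFT level. Bond orders (Wiberg, IAO basis) and IAO charges are ours, at B3LYP-D3(BJ)/def2-SVP on the set's geometries.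

Take the new bond from nitrogen to the carbonyl carbon. The optimised saddle point has N8-C9 at 1.55 Å at the transition state. On this length, the forecast of 1.55 Å for N8-C9 was exactly right, which counts as a hit. Its bond order belongs beside it: the analysis shows N8-C9 with a bond order of 0.81.

Then turn to the bond that the ethyl carbon gives up. The same structure has C3-N8 at 2.20 Å, and the other contact of that carbon is C3-O2 at 2.20 Å. The forecast of 2.15 Å for C3-N8 was 0.05 Å too short, which counts as a hit.

How far has each bond come? In shares of the change, N8-C9 has made 83% of its change in bond order, and C3-N8 has made 61% of its change in bond order. For the bond to oxygen, C3-O2 has made 40% of its change in bond order. On average the three forming and breaking bonds stand at 61% of their change in bond order. Regarding the position of the saddle point, the blind forecast that the transition state would be late holds: this is a late transition state.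

Finally the energies. The two sides differ by a reaction energy of 10.1 kcal/mol. For the way back there is a 62.3 kcal/mol reverse barrier above the product. In the forward direction the calculation finds a barrier of 72.4 kcal/mol above the separate reactants. As for that height, the blind forecast of 78.0 kcal/mol for the barrier was 5.6 kcal/mol too high.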